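What happens to the bonds in the step `CC[S@@:6](=O)[O:7][CH2:8][C:1]#[C:9]COC>>CC[S@@:6](=O)(=[O:7])[C:9](COC)=[C:1]=[CH2:8]`, and what does it cost in energy?

S6 carries an ethyl group and a doubly bonded oxygen, and it is singly bonded to O7. O7 is bonded to the methylene carbon C8, and C8 to the alkyne carbon C1. The other alkyne carbon, C9, bears the methoxymethyl group.

The step drawn here, read from left to right, is a [2,3] rearrangement of a propargyl sulfinate to an allenyl sulfone.

Reading both sides of the drawing, C9-S6 forms and C8-O7 breaks. C1-C8 rises to a double bond, O7-S6 rises to a double bond, and C9-C1 is drawn triple on the left and double on the right. S6, O7, C8, C1 and C9 are the reacting atoms, and at the transition state they form a ring of five atoms.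

How long are the forming and breaking bonds at that point? The optimised structure has lengths of 1.89 Å for C9-S6 and 1.63 Å for C8-O7 at the transition state. For comparison, the two ends of the path have a C8-O7 distance of 1.43 Å at the reactant end of the path and a C9-S6 distance of 1.83 Å at the product end of the path.

By bond order is meant the Wiberg bond order in the IAO basis, by charge the IAO charge, at B3LYP-D3(BJ)/def2-SVP. How far has each of the two bonds come? C9-S6 has made 92% of its change in bond order at the transition state, and C8-O7 has made 29% of its change in bond order. Which one has come further? At the transition state, C9-S6 is further along than C8-O7.

Where between reactant and product does this structure lie? On average the two forming and breaking bonds stand at 61% of their change in bond order at the transition state, and the transition state is late.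

Which way does charge move at the atoms that join? The calculation has S6 with a charge of 1.22 e at the reactant end of the path and S6 with a charge of 1.69 e at the transition state. Beside these stand C9 with a charge of -0.07 e at the reactant end of the path and C9 with a charge of -0.25 e at the transition state. The oxygen that stays on sulfur as O7 shows O7 with a charge of -0.56 e at the reactant end of the path and O7 with a charge of -0.65 e at the transition state.

How high is the climb, and where does the step end? The setting, unless another is named: electronic energy, ωB97M-V/def2-TZVP//B3LYP-D3(BJ)/def2-SVP, the gas phase; a barrier is measured from the reactant at its lowest located minimum. The climb comes out as a 23.4 kcal/mol barrier in electronic energy above the reactant at its lowest located minimum at ωB97M-V/def2-TZVP//B3LYP-D3(BJ)/def2-SVP in the gas phase. The step closes with a reaction energy of -14.7 kcal/mol in electronic energy between the reactant and the product, each at its lowest located minimum at ωB97M-V/def2-TZVP//B3LYP-D3(BJ)/def2-SVP in the gas phase.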